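On the left of `N#CC[C@@H:8]1[CH:5]=[CH:4][CH2:1][S:9]1(=O)=O>>N#CC/[CH:8]=[CH:5]/[CH:4]=[CH2:1].O=[S:9]=O`, a sulfonyl group and a cyanomethyl group stand on the reacting atoms. The reactant `N#CC[C@@H:8]1[CH:5]=[CH:4][CH2:1][S:9]1(=O)=O` is a five-membered ring made of four carbons and one sulfur. S9 is that sulfur: it carries two oxygens, each drawn with a double bond, and it is bonded to the ring carbons C8 and C1. C1 is a methylene carbon with two hydrogens and no substituent. C8 carries one hydrogen and the cyanomethyl group, a methylene joined to a cyano group, and it is the one stereocentre of the ring as drawn. Between C8 and C1 lie C5 and C4, each with one hydrogen, joined by the one carbon-carbon double bond of the ring.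

The right side holds two molecules. One is `[CH2:1]=[CH:4]/[CH:5]=[CH:8]/CC#N`, an open chain with two carbon-carbon double bonds in its main run of carbons, and the other is `O=[S:9]=O`, sulfur dioxide, in which S9 keeps both its oxygens. Set the two sides against each other and the changes can be read directly. S9 has no bond to carbon on the right, so C8-S9 breaks and C1-S9 breaks. The carbons C8, C5, C4 and C1 stay linked in the same sequence. C8-C5 rises to a double bond, C4-C1 rises to a double bond, and C5-C4 drops to a single bond. C1 ends up as the methylene end of the chain, and C8 is a doubly bonded carbon that still bears the cyanomethyl group, so the product has no stereocentre. The cyano group stands unchanged on both sides. All of this is written as one step, and the question for the calculation is how high its barrier stands.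

No structure was relaxed in a solvent: each number there rests on single points at the gas-phase geometries and is set against the gas phase; energies are electronic, at B3LYP-D3(BJ)/def2-SVP, the barrier counted from the minimum at the reactant end of the path; 0.5 kcal/mol or less counts as about the same. For the departure of S9 with its two oxygens, the calculation gives a barrier of 20.7 kcal/mol in the gas phase. With the conductor-like model, acetonitrile leaves the barrier unchanged to the tenth of a kcal/mol; toluene raises it by 0.1 kcal/mol: both count as about the same as in the gas phase. With SMD, acetonitrile lowers the barrier by 0.1 kcal/mol; toluene lowers it by 0.1 kcal/mol: both count as about the same as in the gas phase. The conductor-like model and SMD lie within 0.5 kcal/mol of each other in the barrier, for each solvent. The charges are IAO charges. The labelled atoms are the ring carbons C8, C5, C4 and C1 and the ring sulfur S9, and at them C8-S9 breaks, C1-S9 breaks, C8-C5 rises to a double bond, C4-C1 rises to a double bond, and C5-C4 drops to a single bond. At the transition state the labelled atoms bear 0.64 e less charge, signs aside, than at the reactant end of the path. Of every 100 steps computed alike whose labelled atoms bear over 0.10 e less charge, signs aside, at the transition state, acetonitrile in the conductor-like model lowers the barrier in 31, leaves it about the same in 36 and raises it in 33: this step is one of the 36 with about the same barrier; in SMD acetonitrile leaves this step's barrier about the same. This step's gas-phase barrier is better taken from ωB97M-V/def2-TZVP, which on the same geometries gives 34.3 kcal/mol.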